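In `CCC[C:8]1=[CH:9][CH2:2][S:1](=O)(=O)[CH2:4][CH:3]=[C:10]1C>>CCC/[C:8]([CH:9]=[CH2:2])=[C:10](\C)[CH:3]=[CH2:4].O=[S:1]=O` the bonds to be broken are C2-S1 and C4-S1, and the bonds to be made are the double bonds C2-C9, C8-C10 and C3-C4, each drawn single in the reactant. The step drawn here, read from left to right, is a cheletropic loss of sulfur dioxide from a 2,7-dihydrothiepine 1,1-dioxide to a hexa-1,3,5-triene whose middle double bond is cis along the chain. In the triene that forms, the chain runs cis through the middle double bond, so the two other groups on that bond, one of them a methyl group, stand cis to each other; whether the bond is labelled E or Z depends only on the priority ranks of its groups. The reactant `CCC[C:8]1=[CH:9][CH2:2][S:1](=O)(=O)[CH2:4][CH:3]=[C:10]1C` is a seven-membered ring of S1, C2, C9, C8, C10, C3 and C4. S1 bears two oxo oxygens, and its two carbon neighbours are C2 and C4. Both C2 and C4 are methylene groups, joined on their other side to C9 and C3 respectively. C9 and C3 each carry one hydrogen and stand in the ring double bonds to C8 and C10. C8 bears a propyl group and C10 a methyl group. With C2-S1 and C4-S1 broken, S1 departs with its two oxygens as `O=S=O`. The carbon chain `[CH2:4]=[CH:3]/[C:10](C)=[C:8](\[CH:9]=[CH2:2])CCC` ends in the methylene carbons C2 and C4, where C2-C9 and C3-C4 rise to double bonds and C8-C10 becomes the middle double bond. C9-C8 and C10-C3 each drop to a single bond. Geometries from B3LYP-D3(BJ)/def2-SVP; on them electronic energies in the gas phase, barriers from the reactant at its lowest located minimum. The barrier of this step: 37.8 kcal/mol at M06-2X/def2-TZVP; 40.8 kcal/mol at ωB97M-V/def2-TZVP; the move, +3.0 kcal/mol. The 109 steps of its class computed alike show +2.7 kcal/mol in the median for that change, eight of ten between +2.5 kcal/mol and +3.0 kcal/mol: this step lies at the upper edge of that span. For a next step of this class computed alike, add the class's median to its barrier at M06-2X/def2-TZVP and allow 0.3 kcal/mol either way for the barrier at ωB97M-V/def2-TZVP: in the class itself that held for eight of ten or more of the steps. With nothing added this step's barriers at M06-2X/def2-TZVP and at ωB97M-V/def2-TZVP lie 3.0 kcal/mol apart; the class's median added gives a sum of 40.5 kcal/mol, 0.3 kcal/mol away: within the allowance. The 109 steps counted include this step.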